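The reactant, `COC(OC)[C@:7]1(OC)[CH:8]=[CH:2][C:3]1=O`, is a cyclobutenone, and both of its groups beyond the carbonyl oxygen stand on one ring carbon. C7 carries a methoxy group and a dimethoxymethyl group, whose central carbon is an acetal carbon with two methoxy groups of its own. C7 also holds two ring bonds, one to C3 and one to C8, so it bears no hydrogen, and it is the one stereocentre as drawn. Next to it on one side lies C3, the carbonyl carbon, and on the other C8, a ring carbon with one hydrogen. C8 is joined by the ring double bond to C2, which also has one hydrogen and links back to C3. The ring is four-membered.

The reaction as drawn is `COC(OC)[C@:7]1(OC)[CH:8]=[CH:2][C:3]1=O>>COC(OC)/[C:7](OC)=[CH:8]\[CH:2]=[C:3]=O`. One molecule goes in and one comes out, with the same atoms: the two sides are isomers. Reading across the drawing, C3-C7 breaks, and that is the one connection between atoms that is lost; no new connection appears, and the product has no ring. The remaining changes lie in the chain that is left. C3-C2 rises to a double bond, and with its double bond to oxygen C3 becomes the central carbon of a ketene. C2-C8 drops to a single bond. C8-C7 rises to a double bond, which places the methoxy oxygen on an alkene carbon: that end of the product is an enol ether. The drawn stereocentre at C7 is gone in the product, and the drawing gives the new double bond a defined configuration in its place. The dimethoxymethyl group stays on C7, and none of its bonds changes in the drawing. The product, `CO/[C:7](=[CH:8]/[CH:2]=[C:3]=O)C(OC)OC`, is a vinylketene whose carbon chain runs C7, C8, C2, C3 and ends in the oxygen of the former carbonyl group.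

Each number in a solvent rests on single points at the gas-phase geometries, in electronic energy at B3LYP-D3(BJ)/def2-SVP, and is set against the gas phase; the barrier is counted from the minimum at the reactant end of the path; up to 0.5 kcal/mol counts as about the same. For the cleavage of C3-C7 the calculation finds a barrier of 21.8 kcal/mol in the gas phase. For acetonitrile, the conductor-like model raises the barrier by 0.6 kcal/mol; SMD raises it by 0.8 kcal/mol. For toluene, the conductor-like model raises the barrier by 0.3 kcal/mol; SMD raises it by 0.6 kcal/mol: the first counts as about the same as in the gas phase. Acetonitrile and toluene leave the barrier about where the other does, 0.3 kcal/mol apart, both in the conductor-like model. By charge is meant the IAO charge. The labelled atoms are C3, the carbonyl carbon, C2 and C8, the two carbons of the drawn ring double bond, and C7, the ring carbon that bears the methoxy and dimethoxymethyl groups; C3-C7 breaks, C3-C2 and C8-C7 rise to double bonds, and C2-C8 drops to a single bond. At the transition state the labelled atoms bear about as much charge, signs aside, as at the reactant end of the path. Take 100 steps computed alike whose labelled atoms bear about as much charge, signs aside, at the transition state: acetonitrile in the conductor-like model lowers the barrier in 48 of them, leaves it about the same in 35 and raises it in 17; this step is among the 17 with the higher barrier; in SMD acetonitrile raises this step's barrier.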